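Bonds to sort out in `C[C:4](C)=[N+:2]=[N-:9].c1ccc([C:7](c2ccccc2)=[S:3])cc1>>C[C:4]1(C)[N:2]=[N:9][C:7](c2ccccc2)(c2ccccc2)[S:3]1`: C4-S3 and N9-C7 form. C4-N2 drops to a single bond, and S3-C7 drops to a single bond. As drawn, from left to right, this step is a 1,3-dipolar cycloaddition of a diazo compound to a thiocarbonyl group. The other way round in which these two partners could join is not computed here, so this calculation says nothing on which way round is preferred. Partner A is `C[C:4](C)=[N+:2]=[N-:9]`, which bears N2, C4 and N9, and partner B is `[S:3]=[C:7](c1ccccc1)c1ccccc1`, which bears S3 and C7.

Now the surroundings of the reacting atoms. Two methyl groups sit on C4, and two phenyl groups sit on C7. C4 ends up bonded to S3 and N9 ends up bonded to C7, so a ring closes. The product, `CC1(C)N=NC(c2ccccc2)(c2ccccc2)S1`, has a five-membered ring of one sulfur, two nitrogens and two carbons.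

Open questions for later me: how long are the two new contacts at the saddle point, and how far have the bonds come there? Does the path have one stage or more? Which partner gives up electrons? What does it cost to bend each partner into shape? How high is the climb, and where does the step end?

Geometry comes next. The optimised saddle point has C4-S3 at 2.41 Å and N9-C7 at 2.32 Å at the transition state. For comparison, take a C4-S3 distance of 1.86 Å at the product end of the path and an N9-C7 distance of 1.51 Å. To put the bonds on a common scale, a definition: by bond order is meant the Wiberg bond order in the IAO basis, by charge the IAO charge, at B3LYP-D3(BJ)/def2-SVP. Among the new bonds, the structure shows C4-S3 with a bond order of 0.35 at the transition state and N9-C7 with a bond order of 0.27. Among the two drawn double bonds, it shows C4-N2 with a bond order of 1.27 and S3-C7 with a bond order of 1.44. Placing the structure on the path, the two forming bonds have made 33% of their change in bond order on average, and this is an early transition state. As for stages, the path runs in one stage.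

Which way do the electrons go? In the calculation, partner A has given up 0.22 e of charge at the transition state, and partner B has taken up 0.22 e of charge at the transition state. The frontier orbitals belong beside this: the gap from the HOMO of partner A to the LUMO of partner B at B3LYP-D3(BJ)/def2-SVP, 2.8 eV, is smaller than the gap from the HOMO of partner B to the LUMO of partner A at B3LYP-D3(BJ)/def2-SVP, 4.8 eV.

Energies from here on: energies are given in free energy (low modes after Grimme, 1 M) at ωB97M-V/def2-TZVP//B3LYP-D3(BJ)/def2-SVP in the gas phase, unless something else is named, and a barrier is counted from the separated molecules. Now the cost of bending each partner: the electronic distortion energy of partner B at B3LYP-D3(BJ)/def2-SVP in the gas phase, 3.5 kcal/mol, is smaller than that of partner A, 13.9 kcal/mol. Across the pair, the calculation has an electronic interaction energy of -21.0 kcal/mol between the two distorted partners at the transition state at B3LYP-D3(BJ)/def2-SVP in the gas phase.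

How high is the climb? The step has an 11.3 kcal/mol barrier in free energy (low modes after Grimme, 1 M) above the separated molecules at ωB97M-V/def2-TZVP//B3LYP-D3(BJ)/def2-SVP in the gas phase. And where does it end? The ring comes out with a reaction energy of -20.6 kcal/mol in free energy (low modes after Grimme, 1 M) between the separate, relaxed molecules of the two sides at ωB97M-V/def2-TZVP//B3LYP-D3(BJ)/def2-SVP in the gas phase.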